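I start where the forecaster started. It saw the structures and the bonds that change. It saw no computed number. I put the step down as drawn: `C[C:3](=[O:10])[C:7](c1ncco1)=[C:1]=[O:9].[CH2:6]=[O:8]>>C[C:3]1=[C:7](c2ncco2)[C:1](=[O:9])[O:8][CH2:6][O:10]1`. As drawn, from left to right, this step is a [4+2] cycloaddition of an alpha-oxoketene with a carbonyl compound to a 1,3-dioxin-4-one. Partner A is `C[C:3](=[O:10])[C:7](=[C:1]=[O:9])c1ncco1`, which bears C1, C3, C7, O9 and O10, and partner B is `[CH2:6]=[O:8]`, which bears C6 and O8.

I read the drawing. C7 carries C1, C3 and a five-membered ring with nitrogen and oxygen in it. C1 carries O9. C3 carries O10 and a methyl group. Two bonds form: C1-O8 and O10-C6. C3-C7 rises to a double bond. C6-O8, C7-C1 and C3-O10 each drop to a single bond. The drawn product holds a six-membered ring.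

Now I turn to what the forecaster made of this. The forecaster reasoned that C1 was strongly electrophilic. It argued that O9 and the acetyl group both activated that carbon. It expected O8 to be already close to C1 at the transition state. The forecaster thought that C6 would become electrophilic only as O8 donated into C1. It expected O10-C6 to stay long for that reason. The forecaster judged formaldehyde the most reactive simple carbonyl, with a strongly polarized bond. It expected a low barrier on that account. It expected an early transition state as well.

I take the height of the climb next. One convention comes before any energy: unless something else is named, an energy here is an electronic energy at ωB97M-V/def2-TZVP on geometries from B3LYP-D3(BJ)/def2-SVP in the gas phase, and a barrier is counted from the separated molecules. The calculation gives a barrier of 5.3 kcal/mol in electronic energy above the separated molecules at ωB97M-V/def2-TZVP//B3LYP-D3(BJ)/def2-SVP in the gas phase. The blind forecast of 9.0 kcal/mol for the barrier in electronic energy above the separated molecules at ωB97M-V/def2-TZVP//B3LYP-D3(BJ)/def2-SVP in the gas phase was 3.7 kcal/mol too high.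

Where does the path end? The step closes with a reaction energy of -34.8 kcal/mol in electronic energy between the separate, relaxed molecules of the two sides at ωB97M-V/def2-TZVP//B3LYP-D3(BJ)/def2-SVP in the gas phase.

I look at the partners at the transition state. The account opens with 11.9 kcal/mol of electronic energy to distort partner A into its transition-state shape at B3LYP-D3(BJ)/def2-SVP in the gas phase. Next stands 1.5 kcal/mol of electronic energy to distort partner B into its transition-state shape at B3LYP-D3(BJ)/def2-SVP in the gas phase. Against these stands an electronic interaction energy of -12.7 kcal/mol between the two distorted partners at the transition state at B3LYP-D3(BJ)/def2-SVP in the gas phase. I check the orbitals too. The gap from the HOMO of partner B to the LUMO of partner A at B3LYP-D3(BJ)/def2-SVP, 5.5 eV, is larger than the gap from the HOMO of partner A to the LUMO of partner B at B3LYP-D3(BJ)/def2-SVP, 5.2 eV.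

The path has a single stage. I go to the geometry of the new bonds. I begin at C1. The optimised structure has C1-O8 at 2.11 Å at the transition state. The forecast of 1.90 Å for C1-O8 was 0.21 Å too short. The path carries this bond on to C1-O8 at 1.38 Å at the product end of the path.

Now the other new bond. The same structure has O10-C6 at 2.14 Å at the transition state. The forecast of 2.30 Å for O10-C6 was 0.16 Å too long. The path carries it on to O10-C6 at 1.42 Å at the product end of the path.

How far have the bonds come? The charges are IAO charges and the bond orders are of Wiberg's kind, in the IAO basis, at B3LYP-D3(BJ)/def2-SVP. The calculation assigns a bond order of 0.20 for C1-O8 at the transition state and a bond order of 0.19 for O10-C6. Among the bonds already present, the same point shows a bond order of 1.12 for C3-C7, a bond order of 1.38 for C7-C1 and a bond order of 1.73 for C6-O8. I put the two new bonds on one scale. O10-C6 has covered 19% of the way to its product bond order, and C1-O8 has covered 19% of the way to its product bond order. At the transition state, C1-O8 and O10-C6 are about equally far along. The pair shares a synchronicity of 0.98 at the transition state. On average the two forming bonds stand at 19% of their change in bond order at the transition state. The blind forecast that the transition state would be early holds: this is an early transition state.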